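Look at the drawing with me: `Fc1c(F)c(F)c([N:8]=[N+:2]=[N-:4])c(F)c1F.C/[CH:7]=[CH:5]\C>>C[C@@H:7]1[N:8](c2c(F)c(F)c(F)c(F)c2F)[N:2]=[N:4][C@@H:5]1C`. What sits on the reacting atoms? On the left you have a chain of three nitrogens, N8, N2 and N4. N8 carries a benzene ring with five fluorine atoms, N2 bears a formal plus charge and N4 a formal minus charge, and N4 carries no further group. On the right you have a carbon-carbon double bond, C7-C5, and each of these two carbons carries one methyl group and one hydrogen.

As drawn, from left to right, this step is a 1,3-dipolar cycloaddition of an azide to an alkene.

What has to change? Two bonds form, N8-C7 and N4-C5. Compare the two sides and you see that N8-N2 drops to a single bond, and C7-C5 drops to a single bond as well. The product has a ring of five atoms as drawn: N8, N2, N4, C5 and C7. The fluorinated benzene ring stays on N8, and C5 and C7 each keep their methyl group. At the saddle point, the reacting atoms form a ring of five atoms.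

Where do the structures come from? The saddle point and the minima on both sides were optimised at B3LYP-D3(BJ)/def2-SVP in the gas phase, and every other level you meet here is a single point on those structures. The level is B3LYP-D3(BJ)/def2-SVP in the gas phase, the energies are given in electronic energy and a barrier is counted from the separated molecules, unless something else is named.

Two questions are open for you now. How far does the barrier differ from level to level? And how far does the reaction energy differ?

Begin with the barrier and with two single points that share one functional and differ in basis set. In the calculation, going from B3LYP-D3(BJ)/def2-SVP to B3LYP/6-31G(d)//B3LYP-D3(BJ)/def2-SVP, in electronic energy in the gas phase, raises the barrier, counted from the separated molecules, by 6.0 kcal/mol (this shift includes the effect of dropping the dispersion correction). Now take the second basis set of that pair. Here, going from B3LYP-D3(BJ)/def2-SVP to B3LYP/def2-SVP//B3LYP-D3(BJ)/def2-SVP, in electronic energy in the gas phase, raises the barrier, counted from the separated molecules, by 7.8 kcal/mol. Next you turn to a level with another functional and another basis set. For this one, going from B3LYP-D3(BJ)/def2-SVP to M06-2X/def2-TZVP//B3LYP-D3(BJ)/def2-SVP, in electronic energy in the gas phase, raises the barrier, counted from the separated molecules, by 9.2 kcal/mol.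

And the barriers themselves, how high are they? Keeping the structures of the saddle point and of the minima on both sides as B3LYP-D3(BJ)/def2-SVP gave them, the barrier in electronic energy above the separated molecules in the gas phase is 10.2 kcal/mol at B3LYP-D3(BJ)/def2-SVP, 16.2 kcal/mol at B3LYP/6-31G(d), 18.0 kcal/mol at B3LYP/def2-SVP and 19.4 kcal/mol at M06-2X/def2-TZVP.

Now for the reaction as a whole, from the separate molecules on the left to the product on the right. What energy belongs to it? The optimisation level itself gives a reaction energy of -29.1 kcal/mol at B3LYP-D3(BJ)/def2-SVP in the gas phase, in electronic energy, between the separate, relaxed molecules of the two sides. Take the single points in the same order as before. The first of them gives a reaction energy of -23.2 kcal/mol at B3LYP/6-31G(d)//B3LYP-D3(BJ)/def2-SVP in the gas phase, in electronic energy, between the separate, relaxed molecules of the two sides. Next comes a reaction energy of -21.0 kcal/mol at B3LYP/def2-SVP//B3LYP-D3(BJ)/def2-SVP in the gas phase, in electronic energy, between the separate, relaxed molecules of the two sides. The last one gives a reaction energy of -29.6 kcal/mol at M06-2X/def2-TZVP//B3LYP-D3(BJ)/def2-SVP in the gas phase, in electronic energy, between the separate, relaxed molecules of the two sides.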